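`Clc1ccc([N:8]=[N+:3]=[N-:9])cc1.C[C:6]1=[CH:1]C1`

C6 carries a methyl group and C1 carries a hydrogen, and these two carbons share the ring double bond of `C[C:6]1=[CH:1]C1`. The third ring atom is a methylene, bonded to both of them. This molecule, plain `CC1=CC1`, is a methyl-substituted cyclopropene. The other partner, `Clc1ccc([N:8]=[N+:3]=[N-:9])cc1`, plain `[N-]=[N+]=Nc1ccc(Cl)cc1`, is an azide on a para-chlorophenyl ring. N8 bears that ring, and the chlorine sits on the ring carbon para to N8. N3 is the central nitrogen, with the formal plus charge. N9 is the terminal nitrogen, with the formal minus charge and no substituent.

The whole step in one line: `Clc1ccc([N:8]=[N+:3]=[N-:9])cc1.C[C:6]1=[CH:1]C1>>C[C@@:6]12C[C@@H:1]1[N:9]=[N:3][N:8]2c1ccc(Cl)cc1`.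

The chain N8, N3, N9 adds across C6 and C1 in one step. N8-C6 forms, joining the nitrogen that bears the aryl ring to the carbon that bears the methyl group. N9-C1 forms, joining the terminal nitrogen to the carbon that bears the hydrogen. Nothing breaks outright. N8-N3 drops to a single bond, and C6-C1 drops to a single bond.

The product is `C[C@@:6]12C[C@@H:1]1[N:9]=[N:3][N:8]2c1ccc(Cl)cc1`, plain `C[C@@]12C[C@@H]1N=NN2c1ccc(Cl)cc1`, a fused bicycle. Its five-membered ring runs C6, C1, N9, N3, N8 and back to C6, with a double bond joining N9 and N3. The three-membered ring is still there: C6, C1 and the methylene, which now shares C6 and C1 with the five-membered ring. The methyl group stays on C6, now next to N8. The hydrogen stays on C1, now next to N9. The para-chlorophenyl ring stays on N8, with its chlorine in the same place.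

For this reaction's class there is a card, counted over 52 reactions that we computed ourselves; as drawn, each is a 1,3-dipolar cycloaddition of an azide to an alkene, and each has a path that joins its two ends; all of them pair an azide with a cyclopropene. The level is ωB97M-V/def2-TZVP//B3LYP-D3(BJ)/def2-SVP in the gas phase, the energies are electronic, and a barrier counts from the separated molecules. On the card the middle eight tenths of the barriers run from 13.7 kcal/mol to 15.8 kcal/mol, around a median of 14.8 kcal/mol. As an estimate for a member left out, the median of the others has a mean absolute error of 0.9 kcal/mol; for 90% of the members it lies within two kcal/mol. Made without this reaction, the estimate is 14.7 kcal/mol. The calculation gives a barrier of 14.9 kcal/mol. Against the card's middle eight tenths this barrier lies inside the span. The estimate is 0.2 kcal/mol too low; this miss is smaller than the card's mean error, 0.9 kcal/mol. At the saddle point, N8-C6: between 2.21 Å and 2.31 Å in eight of ten of the card's reactions, 2.25 Å by the card's estimate, 2.32 Å in the calculation; N9-C1: between 2.19 Å and 2.26 Å in eight of ten of the card's reactions, 2.23 Å by the card's estimate, 2.19 Å in the calculation. Judged by how far the bond changes have come, the transition state is early.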